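In `CO[C:7]1=[CH:1][C@H:8]2[O:2][C:6](=O)[C@@H:4]1[C:9](SC)=[C:3]2C`, the reactant of the methylthio member, a six-membered carbocycle carries a lactone as its bridge. The bridge is anchored at C4 through C6 and at C8 through O2. C4 has C7 and C9 as ring neighbours: C7 bears a methoxy group and C9 bears the methylthio group. C8 has C1 and C3 as ring neighbours: C1 bears a hydrogen and C3 bears a methyl group. C9 and C3 are joined by a double bond, as are C7 and C1. The reaction as drawn is `CO[C:7]1=[CH:1][C@H:8]2[O:2][C:6](=O)[C@@H:4]1[C:9](SC)=[C:3]2C>>CO[c:7]1[cH:1][cH:8][c:3](C)[c:9](SC)[cH:4]1.O=[C:6]=[O:2]`. C4-C6 and C8-O2 break in the same step, carbon dioxide leaves, and the carbocycle remains as a benzene ring.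

All four members share this skeleton and these two breaking bonds. They differ in the group on C9, which is bonded directly to C4 and lies one atom away from C8, with C3 between them. As drawn they fall into three sets. In the methylthio member and in the methoxy member, `CO[C:7]1=[CH:1][C@H:8]2[O:2][C:6](=O)[C@@H:4]1[C:9](OC)=[C:3]2C`, C9 carries a methyl group through sulfur or through oxygen. In the bromo member, `CO[C:7]1=[CH:1][C@H:8]2[O:2][C:6](=O)[C@@H:4]1[C:9](Br)=[C:3]2C`, C9 carries a single halogen atom. In the trifluoromethyl member, `CO[C:7]1=[CH:1][C@@H:8]2[O:2][C:6](=O)[C@H:4]1[C:9](C(F)(F)F)=[C:3]2C`, C9 is bonded to a carbon that bears three fluorine atoms.

The forecaster reasoned that the group on C9 would set the ranking through its effect on the transition state. The forecaster pictured C8 taking on partial positive character that would spread out to C7 and C9. A group that feeds electron density into C9 should stabilise that charge and bring the barrier down, and a group that pulls density away should push it up. The forecaster judged that the methoxy group would be the strongest donor and would give the lowest barrier. It reasoned that the methylthio group would come second with poorer overlap, that the bromo group would be close to neutral and third, and that the trifluoromethyl group would give the highest barrier with no lone pair to offer.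

Barriers are counted from the reactant at its lowest located minimum; unless something else is named they are given in electronic energy, in the gas phase, at ωB97M-V/def2-TZVP//B3LYP-D3(BJ)/def2-SVP. Turning to the barrier heights, the blind forecast that the barriers would rise in the order the methoxy member, the methylthio member, the bromo member and the trifluoromethyl member holds: in rising order of the barrier in electronic energy above the reactant at its lowest located minimum at ωB97M-V/def2-TZVP//B3LYP-D3(BJ)/def2-SVP in the gas phase: the methoxy member, 13.9 kcal/mol; the methylthio member, 17.3 kcal/mol; the bromo member, 18.5 kcal/mol; the trifluoromethyl member, 21.0 kcal/mol. The calculation finds a range of 7.1 kcal/mol between the lowest and the highest value of the barrier in electronic energy above the reactant at its lowest located minimum at ωB97M-V/def2-TZVP//B3LYP-D3(BJ)/def2-SVP in the gas phase in the series. The companion figure is a range of 6.3 kcal/mol between the lowest and the highest value of the barrier in electronic energy above the reactant at its lowest located minimum at B3LYP-D3(BJ)/def2-SVP in the gas phase in the series.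

A first quantity to hold against the barriers is the energy of the whole change: in rising order of the reaction energy in electronic energy between the separate, relaxed molecules of the two sides at ωB97M-V/def2-TZVP//B3LYP-D3(BJ)/def2-SVP in the gas phase: the methoxy member, -43.3 kcal/mol; the bromo member, -40.4 kcal/mol, and the trifluoromethyl member, -40.1 kcal/mol, about the same; the methylthio member, -38.5 kcal/mol. Does the reaction energy go along with the barrier here?

Among the four members, in three of the five pairs that differ in both, the lower barrier in electronic energy above the reactant at its lowest located minimum at ωB97M-V/def2-TZVP//B3LYP-D3(BJ)/def2-SVP in the gas phase goes with the lower reaction energy between the separate, relaxed molecules of the two sides, in the other two with the higher: the two do not go one way together; in one further pair the barrier differs though the reaction energy does not.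

The bond orders are of Wiberg's kind, in the IAO basis, at B3LYP-D3(BJ)/def2-SVP. The transition state is early in all four members. The optimised saddle point of the methylthio member has 1.67 Å for C4-C6 and 1.95 Å for C8-O2 at the transition state of the methylthio member. There, C4-C6 has covered 18% of the way to its product bond order, and C8-O2 has covered 50% of the way to its product bond order. For the methoxy member the structure shows 1.66 Å for C4-C6 and 1.92 Å for C8-O2 at the transition state of the methoxy member. In bond orders, C4-C6 has covered 17% of the way to its product bond order, and C8-O2 has covered 47% of the way to its product bond order. The bromo member comes with 1.71 Å for C4-C6 and 1.96 Å for C8-O2 at the transition state of the bromo member. Its bond orders give the following: C4-C6 has covered 23% of the way to its product bond order, and C8-O2 has covered 52% of the way to its product bond order. The trifluoromethyl member has 1.69 Å for C4-C6 and 1.93 Å for C8-O2 at the transition state of the trifluoromethyl member. Here, C4-C6 has covered 21% of the way to its product bond order, and C8-O2 has covered 50% of the way to its product bond order.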